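A: Start from `C[C:4](C)([N:8]=O)[C:7](=O)[OH:1]`. C4 is a quaternary carbon: it carries two methyl groups, the nitroso nitrogen N8 and the carboxyl carbon C7. C7 bears its carbonyl oxygen and the hydroxyl oxygen O1.

B: And the products are `C[C:4](C)=[C:7]=O` and `O=[N:8][OH:1]`. Which bonds must change to get there?

A: O1-N8 forms. C4-N8 breaks, and C7-O1 breaks. C4-C7 rises to a double bond. O1, C7, C4 and N8 are already a chain in the reactant, so joining its two ends makes the reacting atoms a ring of four atoms.

B: What would one say from the structures alone?

A: A forecaster worked on this with no number in hand. The forecaster reasoned that a ring this small would let the orbitals align poorly and that two sigma bonds would be given up for one, so the barrier should be high. It reasoned that the nitroso nitrogen would be electrophilic, so the hydroxyl oxygen could begin to add to it while the carboxyl carbon-oxygen bond had not yet lengthened much. The forecaster judged that carbon-oxygen bond to be the hardest to break and expected its change to come after that of the new oxygen-nitrogen bond. The forecaster pictured a central transition state. The forecaster thought that a four-centre path would offer no place for an intermediate, so the path should run in one stage.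

B: Then follow the path. Which conventions apply?

A: On the energies, unless something else is named, an energy here is an electronic energy at B3LYP-D3(BJ)/def2-SVP in the gas phase, and a barrier is counted from the minimum at the reactant end of the path. On the bonds, by bond order is meant the Wiberg bond order in the IAO basis, by charge the IAO charge.

B: Where do the three changing sigma bonds stand near the reactant end?

A: Look at the gap between O1 and N8 and at the two bonds that are to go: at 1% of the stretch of the path in which the bonds change the electronic energy at B3LYP-D3(BJ)/def2-SVP in the gas phase is 6.8 kcal/mol above the minimum at the reactant end of the path, with O1-N8 at 2.69 Å (bond order 0.01), C4-N8 at 1.72 Å (0.79), C7-O1 at 1.35 Å (1.08).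

B: Next I want the top of the path. Where does it lie?

A: In the computed path the transition state comes at 78% of the stretch of the path in which the bonds change. The same three distances are the ones to read there: at 78% of the stretch of the path in which the bonds change the electronic energy at B3LYP-D3(BJ)/def2-SVP in the gas phase is 58.2 kcal/mol above the minimum at the reactant end of the path, with O1-N8 at 1.74 Å (bond order 0.63), C4-N8 at 2.65 Å (0.16), C7-O1 at 2.02 Å (0.27).

B: What about the position, then?

A: The blind forecast that the transition state would be central does not hold: judged by how far the bond changes have come, the transition state is late.

B: How high is the climb?

A: The optimised saddle point stands for a barrier of 58.2 kcal/mol in electronic energy above the minimum at the reactant end of the path at B3LYP-D3(BJ)/def2-SVP in the gas phase. On the same geometries the second level yields a barrier of 66.8 kcal/mol in electronic energy above the minimum at the reactant end of the path at ωB97M-V/def2-TZVP//B3LYP-D3(BJ)/def2-SVP in the gas phase.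

B: And against the figure given in advance?

A: For the height, the blind forecast of 45.0 kcal/mol for the barrier in electronic energy above the minimum at the reactant end of the path at B3LYP-D3(BJ)/def2-SVP in the gas phase was 13.2 kcal/mol too low.

B: Do the bonds change as one, or in sequence?

A: For one pair there is an answer: along the path O1-N8 lags behind C4-N8.

B: The other pair was the one at stake in advance.

A: As to that sequence, the blind forecast that O1-N8 would change before C7-O1 along the path has the numbers leaning against it: at the transition state they put C7-O1 ahead, though not by enough on every measure for a firm call.

B: That leaves the shape of the path.

A: On that count the forecast that the path would run in one stage holds: the path has a single stage.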